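`COC[CH2:3][OH:6].C1CC1[N:7]=[CH2:8]>>COC[CH:3]=[O:6].C1CC1[NH:7][CH3:8]`

`C1COC([CH2:3][OH:6])O1.C1CC1[N:7]=[CH2:8]>>C1COC([CH:3]=[O:6])O1.C1CC1[NH:7][CH3:8]`

The pair shown is made of two reactions of a single class: each time, from left to right as drawn, an uncatalysed transfer of two hydrogens from an alcohol to an imine.

The methoxymethyl member and the 1,3-dioxolan-2-yl member have the same imine on the left-hand side, with a cyclopropyl ring on N7 and a methylene carbon, C8, double-bonded to N7. The same amine stands on the right-hand side of both, with N7 bearing the cyclopropyl ring and C8 as a methyl group. The second molecule on the left-hand side is in each member a primary alcohol, in which C3 carries H3 and O6 carries H6. The second molecule on the right-hand side is in each member an aldehyde, with C3 as the carbonyl carbon and O6 as its oxygen. In both members, the right-hand side has the new bonds H3-C8 and H6-N7, while H3-C3 and O6-H6 are gone. C3-O6 rises to a double bond, and C8-N7 drops to a single bond. The one group that is changed stands directly on C3, an atom whose bonds change, in the alcohol and in the aldehyde alike. In the methoxymethyl member it is joined to C3 through a methylene carbon bearing the methoxy oxygen. In the 1,3-dioxolan-2-yl member it is joined through the carbon of a five-membered ring that lies between the two ring oxygens.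

Reaction energies are ranked with their signs, the more negative being the lower, and not ranked at 1.0 kcal/mol or less apart; the level B3LYP-D3(BJ)/def2-SVP and the gas phase are common to the four reaction energies; the structures of reactants and products were optimised once, at B3LYP-D3(BJ)/def2-SVP, and their harmonic frequencies come from that level too; right-hand side less left-hand side, taken between the separate, relaxed molecules of the two sides: that is either member's reaction energy; zero-point correction means adding, for each molecule, the energy that its harmonic vibrations keep at absolute zero.

The methoxymethyl member's reaction energy in electronic energy amounts to -3.9 kcal/mol, the 1,3-dioxolan-2-yl member's to -0.6 kcal/mol: the methoxymethyl member is lower in reaction energy by 3.3 kcal/mol.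

In the zero-point-corrected energy, -4.4 kcal/mol is computed as the reaction energy of the methoxymethyl member, -1.0 kcal/mol as that of the 1,3-dioxolan-2-yl member: the methoxymethyl member is lower in reaction energy by 3.4 kcal/mol.

Run the 1,3-dioxolan-2-yl member's reaction forwards and the methoxymethyl member's backwards, on paper: the energy of that exchange is the 1,3-dioxolan-2-yl member's reaction energy less the methoxymethyl member's.

On going from electronic energy to the zero-point-corrected energy the reaction energy of the methoxymethyl member shifts by -0.5 kcal/mol, the one of the 1,3-dioxolan-2-yl member by -0.4 kcal/mol; that takes the difference from +3.3 kcal/mol to +3.4 kcal/mol: a change of 0.1 kcal/mol.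

In this class, where 136 pairs of 126 reactions are counted, 0.2 kcal/mol is the median size of a difference's change, 0.3 kcal/mol that of a reaction energy's shift; in eight pairs out of ten the change is 0.3 kcal/mol or less; of 93 pairs with a lower member in electronic energy, that member is still the lower in the zero-point-corrected energy in 92, the other one in none, and the call is too close in 1; this pair is one of the pairs counted for the class.

For a pair of the class that was not counted, take the difference as it stands in electronic energy and use that value in the zero-point-corrected energy: eight pairs out of ten stay within 0.3 kcal/mol; the lower member stays the lower in 92 of 93 pairs that can be ranked; a difference changes by 0.2 kcal/mol in the median, a reaction energy on its own shifts by 0.3 kcal/mol: more, though not twice as much; the accuracy of the harmonic treatment is not what these counts test.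

This pair: a change of 0.1 kcal/mol in the difference, within the 0.3 kcal/mol that covers eight pairs in ten; the methoxymethyl member stays the lower member, in electronic energy and in the zero-point-corrected energy.

How often such an estimate holds was counted on some computed cases of the class; for further cases it may hold less often.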